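`C1CC(/[CH:7]=[CH:6]\[O:3][CH2:1][C:4]#[CH:9])C1`

Oxygen O3 links two carbon arms. One arm is the methylene carbon C1, which carries the terminal alkyne C4-C9. The other is C6, doubly bonded to C7, and C7 bears a cyclobutyl ring. With its reacting atoms labelled, the step reads `C1CC(/[CH:7]=[CH:6]\[O:3][CH2:1][C:4]#[CH:9])C1>>C1CC([C@@H:7]([CH:9]=[C:4]=[CH2:1])[CH:6]=[O:3])C1`. The step drawn here, read from left to right, is a propargyl Claisen-type [3,3]-sigmatropic rearrangement to an allene. C7-C9 forms as a new bond and O3-C1 breaks. C6-O3 rises to a double bond and C7-C6 drops to a single bond. C1-C4 rises to a double bond and the triple bond C4-C9 becomes a double bond, which leaves an allene with C4 at its centre. At the transition state the reacting atoms form a ring of six atoms.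

From the structures one would expect no extra conjugation to lower the barrier, with a terminal alkyne and no donor or acceptor at the ends of the array. The forecaster judged that the cyclobutyl group on C7 would help and hinder in equal measure. The forecaster expected the linear alkyne to cost energy as it bends toward C7. The developing allene should offer less stabilization than a new alkene. The forecaster concluded that the barrier should stand somewhat above the aliphatic range. The forecaster reasoned that the trade of a carbon-oxygen single bond and a carbon-carbon double bond for a carbon-oxygen double bond and a carbon-carbon single bond should be strongly favourable. Turning the alkyne into a cumulated allene should give part of this back, but the net step should still be clearly downhill.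

What follows is electronic energy at ωB97M-V/def2-TZVP on geometries from B3LYP-D3(BJ)/def2-SVP in the gas phase wherever nothing else is named, with each barrier counted from the reactant at its lowest located minimum. The calculation finds a 30.7 kcal/mol barrier in electronic energy above the reactant at its lowest located minimum at ωB97M-V/def2-TZVP//B3LYP-D3(BJ)/def2-SVP in the gas phase. On the height of this climb, the blind forecast of 32.0 kcal/mol for the barrier in electronic energy above the reactant at its lowest located minimum at ωB97M-V/def2-TZVP//B3LYP-D3(BJ)/def2-SVP in the gas phase was 1.3 kcal/mol too high, which counts as a hit.

Each further kind of energy is a new reading of one saddle point. With zero-point energy the saddle point shows a 29.1 kcal/mol barrier in electronic energy with zero-point energy above the reactant at its lowest located minimum at ωB97M-V/def2-TZVP//B3LYP-D3(BJ)/def2-SVP in the gas phase. Going from electronic energy to electronic energy with zero-point energy at B3LYP-D3(BJ)/def2-SVP in the gas phase lowers the barrier, counted from the reactant at its lowest located minimum, by 1.6 kcal/mol. Enthalpy gives a 28.7 kcal/mol barrier in enthalpy above the reactant at its lowest located minimum at ωB97M-V/def2-TZVP//B3LYP-D3(BJ)/def2-SVP in the gas phase. Going from electronic energy to enthalpy at B3LYP-D3(BJ)/def2-SVP in the gas phase lowers the barrier, counted from the reactant at its lowest located minimum, by 2.0 kcal/mol. Free energy gives a 31.2 kcal/mol barrier in free energy (harmonic, 1 atm) above the reactant at its lowest located minimum at ωB97M-V/def2-TZVP//B3LYP-D3(BJ)/def2-SVP in the gas phase. Going from electronic energy to free energy (harmonic, 1 atm) at B3LYP-D3(BJ)/def2-SVP in the gas phase moves the barrier, counted from the reactant at its lowest located minimum, by 0.5 kcal/mol, which counts as about the same. The treatment of low modes after Grimme places each vibration's entropy between that of a harmonic oscillator and that of a free rotor, closer to the rotor the softer the vibration, while zero-point energy and enthalpy stay harmonic. That treatment gives a 30.1 kcal/mol barrier in free energy (low modes after Grimme, 1 atm) above the reactant at its lowest located minimum at ωB97M-V/def2-TZVP//B3LYP-D3(BJ)/def2-SVP in the gas phase. Going from electronic energy to free energy (low modes after Grimme, 1 atm) at B3LYP-D3(BJ)/def2-SVP in the gas phase moves the barrier, counted from the reactant at its lowest located minimum, by 0.6 kcal/mol, which counts as about the same. The other standard state brings a 31.2 kcal/mol barrier in free energy (harmonic, 1 M) above the reactant at its lowest located minimum at ωB97M-V/def2-TZVP//B3LYP-D3(BJ)/def2-SVP in the gas phase and a 30.1 kcal/mol barrier in free energy (low modes after Grimme, 1 M) above the reactant at its lowest located minimum at ωB97M-V/def2-TZVP//B3LYP-D3(BJ)/def2-SVP in the gas phase.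

The path's own end offers a second starting point, with a 30.7 kcal/mol barrier in electronic energy above the minimum at the reactant end of the path at ωB97M-V/def2-TZVP//B3LYP-D3(BJ)/def2-SVP in the gas phase.

The step leads to the allene aldehyde `C=C=C[C@@H](C=O)C1CCC1`. The step has a reaction energy in electronic energy between the minima at the two ends of the path at ωB97M-V/def2-TZVP//B3LYP-D3(BJ)/def2-SVP in the gas phase that comes to -23.1 kcal/mol. The step also has a reaction energy in electronic energy between the separate, relaxed molecules of the two sides at ωB97M-V/def2-TZVP//B3LYP-D3(BJ)/def2-SVP in the gas phase that comes to -23.1 kcal/mol. The step then shows a reaction energy in electronic energy between the minima at the two ends of the path at B3LYP-D3(BJ)/def2-SVP in the gas phase that comes to -24.6 kcal/mol. The blind forecast of -17.0 kcal/mol for the reaction energy in electronic energy between the separate, relaxed molecules of the two sides at ωB97M-V/def2-TZVP//B3LYP-D3(BJ)/def2-SVP in the gas phase was 6.1 kcal/mol too high.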